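`CCCc1cc[c:2]([O:6][C:4](C)=[S:5])cc1`

I have to make C2-S5 and break C2-O6. The step as drawn is `CCCc1cc[c:2]([O:6][C:4](C)=[S:5])cc1>>CCCc1cc[c:2]([S:5][C:4](C)=[O:6])cc1`. The step drawn here, read from left to right, is a 1,3 shift of an aryl group from oxygen to sulfur in O-aryl thiono compounds.

I read the left side. C2 is a ring carbon, and it carries O6. O6 links C2 to C4. C4 carries the methyl group and ends in S5 through a double bond. The propyl chain stands on the ring carbon opposite C2, and its bonds are drawn alike on both sides. The six-membered ring is drawn intact on both sides too.

Now the right side. C2 carries S5. S5 links C2 to C4. C4 still carries the methyl group, and O6 is now the terminal atom on C4. The drawing shows two more changes around C4. O6-C4 rises to a double bond. C4-S5 drops to a single bond. C4 keeps both O6 and S5 on both sides of the arrow. C2 is the atom that trades partners: it gives up O6 and takes S5. The atoms to watch are C2, O6, S5 and C4.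

That is all I can read from the drawing. Now I need numbers, and I fix their terms. My setting: the setting, unless another is named: electronic energy, B3LYP-D3(BJ)/def2-SVP, the gas phase, with a barrier measured from the minimum at the reactant end of the path. For the bonds, charges are IAO charges and bond orders are Wiberg bond orders in the IAO basis.

Where on the path does the transition state lie? 49% of the stretch of the path in which the bonds change lies before the transition state.

How far have the bond changes come at that point? Judged by how far the bond changes have come at the transition state, 54% on average (under 40% early, over 60% late), the transition state is central; the per cent of the stretch says where it lies on the way, which is another measure.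

I look at C2 and at its two bonds there, C2-S5 and C2-O6. 49% of the way along the stretch of the path in which the bonds change, the electronic energy at B3LYP-D3(BJ)/def2-SVP in the gas phase lies 42.6 kcal/mol above the minimum at the reactant end of the path; C2-S5 measures 2.30 Å (bond order 0.53), C2-O6 measures 1.88 Å (0.42).

How high is the pass? The calculation gives a barrier that comes to 42.6 kcal/mol above the minimum at the reactant end of the path, in electronic energy at B3LYP-D3(BJ)/def2-SVP in the gas phase. Beside it stands a barrier that comes to 44.8 kcal/mol above the minimum at the reactant end of the path, in electronic energy at ωB97M-V/def2-TZVP//B3LYP-D3(BJ)/def2-SVP in the gas phase.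

The path runs in one stage.

Then I come back to C2-S5 and C2-O6, and to the ring carbon C2 that holds them both. 76% of the way along the stretch of the path in which the bonds change, the electronic energy at B3LYP-D3(BJ)/def2-SVP in the gas phase lies 30.5 kcal/mol above the minimum at the reactant end of the path; C2-S5 measures 2.13 Å (bond order 0.85), C2-O6 measures 2.13 Å (0.11).

From the point at 76% of that stretch the energy has 41.4 kcal/mol yet to fall to the minimum at the product end of the path. The calculation gives a reaction energy that comes to -10.9 kcal/mol between the minima at the two ends of the path, in electronic energy at B3LYP-D3(BJ)/def2-SVP in the gas phase.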